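`C[CH:8]=[N+:3]=[N-:2].CCC[C:7]#[N:4]>>CCC[C:7]1=[N:4][N:2]=[N:3][C@@H:8]1C`

`CC(=O)[CH:8]=[N+:3]=[N-:2].CCC[C:7]#[N:4]>>CCC[C:7]1=[N:4][N:2]=[N:3][C@H:8]1C(C)=O`

Read from left to right, both reactions drawn here are of one class: each is a 1,3-dipolar cycloaddition of a diazo compound to a cyano group.

The one change between the two structures is the group on C8: a methyl group in the methyl member, an acetyl group in the acetyl member. C8 is the diazo carbon and carries one hydrogen besides that group. It is bonded to N3, the middle nitrogen with the formal positive charge, and N3 is bonded to N2, the end nitrogen with the formal negative charge. The acetyl group is joined to C8 through its carbonyl carbon. The partner in both reactions is one nitrile: a propyl chain on the cyano carbon C7, which is triply bonded to N4. Two bonds form, C8-C7 and N2-N4, and no bond breaks outright. C8-N3 drops to a single bond, and C7-N4 ends up as a double bond. The changed group stands directly on C8, an atom that gains a bond in the reaction. Each product is a ring of five atoms, C7, N4, N2, N3 and C8, with its three nitrogens in a row, a double bond between N2 and N3, and no formal charges. C7 keeps the propyl chain, and C8 holds one hydrogen and the methyl or acetyl group, with one configuration drawn.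

The level and the medium stay the same throughout: B3LYP-D3(BJ)/def2-SVP, in the gas phase; gaps of 1.0 kcal/mol or less are left uncalled; no structure is optimised anew for the other kind of energy: geometries and harmonic frequencies are those of B3LYP-D3(BJ)/def2-SVP; the two barriers have the same kind of zero: the separated molecules; the free energies are for 298.15 K, each molecule taken as an ideal gas at 1 atm; from two separated molecules a barrier in free energy also counts the free motion that is lost when the two move as one at the saddle point, which the electronic energy leaves out.

The barriers in electronic energy are 17.4 kcal/mol for the methyl member and 21.5 kcal/mol for the acetyl member; the gap is 4.1 kcal/mol, and the lower barrier is the methyl member's.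

In free energy one finds a barrier of 31.0 kcal/mol for the methyl member and of 35.9 kcal/mol for the acetyl member: the two lie 4.9 kcal/mol apart, and the methyl member has the lower barrier.

The barriers move by +13.6 kcal/mol for the methyl member and by +14.4 kcal/mol for the acetyl member between electronic energy and free energy; the gap, the acetyl member's barrier less the methyl member's, goes from +4.1 kcal/mol to +4.9 kcal/mol: a move of 0.8 kcal/mol.

Over 32 counted pairs, made of 31 reactions of this class, a single barrier moves by a median of 13.7 kcal/mol, the gap of a pair by a median of 0.7 kcal/mol, signs left aside; eight of ten gaps stay within 1.2 kcal/mol; of the 23 pairs whose gap is called in electronic energy, the order in free energy is the same in 17, the reverse in none and too close to call in 6; the count takes in this pair too.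

With a further pair of the class in view, carry the gap over from electronic energy to free energy unchanged and allow 1.2 kcal/mol, which covers eight cases of ten; against a gap's 0.7 kcal/mol, a barrier's own median move is 13.7 kcal/mol: twice as much or more; what is counted is what the change of the kind of energy does to a pair's gap, not the error of the harmonic treatment.

With 0.8 kcal/mol, the move of this pair's gap lies within the allowance of 1.2 kcal/mol; and the order stands: the lower barrier is the methyl member's in electronic energy and in free energy.

How often such an estimate holds was counted on some computed cases of the class; for further cases it may hold less often.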